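`CC(C)/[CH:9]=[S+:8]/[O-:7].Fc1c(F)c(F)c([CH:5]=[CH2:2])c(F)c1F>>CC(C)[C@H:9]1[S:8][O:7][C@H:5](c2c(F)c(F)c(F)c(F)c2F)[CH2:2]1`

`CC(C)/[CH:9]=[S+:8]/[O-:7].CN(C)C(=O)[CH:5]=[CH2:2]>>CC(C)[C@H:9]1[S:8][O:7][C@H:5](C(=O)N(C)C)[CH2:2]1`

The two reactions shown share their class: either one, taken from left to right as drawn, is a 1,3-dipolar cycloaddition of a sulfine (a thiocarbonyl oxide) to an alkene.

The two drawings differ in one thing, the group on C5: a pentafluorophenyl ring in the pentafluorophenyl member, a dimethylcarbamoyl group in the dimethylcarbamoyl member. The left-hand side of each member holds two separate molecules. One is a sulfine: C9 carries an isopropyl group and a hydrogen and is double-bonded to S8, which has a positive formal charge and bears O7 with a negative formal charge. The other is an alkene, with a double bond between C5 and the methylene end C2. The right-hand side of each member is one molecule, a five-membered ring running C9, S8, O7, C5, C2 and back to C9, with no formal charges.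

In both members C9-C2 forms and O7-C5 forms. C9-S8 drops to a single bond, and C2-C5 drops to a single bond.

The changed group stands directly on C5, an atom whose bonds change: on the left-hand side C5 is an alkene carbon, and on the right-hand side it is the ring carbon bonded to O7 and C2. In the pentafluorophenyl member a ring carbon of the group is bonded to C5, and the five fluorines are further off. In the dimethylcarbamoyl member the carbonyl carbon is bonded to C5, and the carbonyl oxygen and the nitrogen with its two methyl groups are further off.

The level B3LYP-D3(BJ)/def2-SVP and the gas phase are common to the four reaction energies; a reaction energy is, for both members, the difference between the separate, relaxed molecules of the two sides, left-hand side subtracted from right-hand side; the structures of reactants and products were optimised once, at B3LYP-D3(BJ)/def2-SVP, and their harmonic frequencies come from that level too; reaction energies are ranked with their signs, the more negative being the lower, and not ranked at 1.0 kcal/mol or less apart; in the free energies the temperature is 298.15 K and each molecule is an ideal gas at 1 atm; both reactions join two molecules into one; the entropy lost with the free motion of two molecules enters only the free energy, with a plus sign.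

In electronic energy, -42.1 kcal/mol is computed as the reaction energy of the pentafluorophenyl member, -47.5 kcal/mol as that of the dimethylcarbamoyl member: the dimethylcarbamoyl member is lower in reaction energy by 5.4 kcal/mol.

In free energy the reaction energy of the pentafluorophenyl member is -23.4 kcal/mol and that of the dimethylcarbamoyl member -28.6 kcal/mol; the dimethylcarbamoyl member's reaction energy is the lower of the two, by 5.2 kcal/mol.

On paper, the dimethylcarbamoyl member's reaction forwards and the pentafluorophenyl member's backwards add up to an exchange, whose energy is the dimethylcarbamoyl member's reaction energy less the pentafluorophenyl member's.

As the kind of energy changes, the pentafluorophenyl member's reaction energy shifts by +18.7 kcal/mol, the dimethylcarbamoyl member's by +18.9 kcal/mol: the difference goes from -5.4 kcal/mol to -5.2 kcal/mol, a change of 0.2 kcal/mol.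

For this class the count runs over 480 pairs, which draw on 376 reactions: signs aside, the median is 18.6 kcal/mol for a reaction energy's shift and 0.5 kcal/mol for a difference's change, and 1.0 kcal/mol bounds the change in eight pairs out of ten; a lower member can be named in electronic energy in 374 pairs: in free energy the same member is lower in 337, the other in none, and the call is too close in 37; this pair was itself counted.

On a further pair from this class, the difference in electronic energy serves as the estimate in free energy, to within 1.0 kcal/mol eight times out of ten; the lower member stays the lower in 337 of 374 pairs that can be ranked; for a single reaction energy the median shift is 18.6 kcal/mol, two times the difference's 0.5 kcal/mol or more; what is measured is the change of the kind of energy, not the error of the harmonic treatment.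

Carried over unchanged, this pair's difference would be off by 0.2 kcal/mol, within the 1.0 kcal/mol allowed; the dimethylcarbamoyl member stays the lower member, in electronic energy and in free energy.

How often such an estimate holds was counted on some computed cases of the class; for further cases it may hold less often.

A basis as small as def2-SVP describes oxidised sulfur poorly. B3LYP-D3(BJ)/def2-SVP puts the electronic reaction energies too low: on the same geometries ωB97M-V/def2-TZVP gives -34.3 kcal/mol for the pentafluorophenyl member and -38.2 kcal/mol for the dimethylcarbamoyl member.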